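`C[C:8]#[C:7]C.Fc1c(F)c(F)c([S:2][OH:6])c(F)c1F>>C/[CH:8]=[C:7](\C)[S@:2](c1c(F)c(F)c(F)c(F)c1F)=[O:6]`

`C[C:8]#[C:7]C.C1COC([S:2][OH:6])O1>>C/[CH:8]=[C:7](\C)[S@:2](C1OCCO1)=[O:6]`

Each of the two reactions drawn here, read from left to right, is a syn addition of a sulfenic acid to an alkyne over five centres, giving the vinyl sulfoxide.

The pentafluorophenyl member and the 1,3-dioxolan-2-yl member differ in one group, which sits directly on S2, an atom that gains a bond in the reaction. The pentafluorophenyl group is a six-membered carbon ring carrying five fluorine atoms, attached through its remaining ring carbon. The 1,3-dioxolan-2-yl group is a saturated five-membered ring of three carbons and two oxygens, attached through the carbon that lies between the two oxygens. In each member one molecule is the alkyne, with the triple bond C8-C7 at the centre of its carbon chain and a methyl group on each of C7 and C8. The other molecule is the sulfenic acid, in which S2 carries the varied group and O6, and O6 carries H6. The drawn bond changes are alike in both members: C7-S2 forms, C8-H6 forms and O6-H6 breaks. C8-C7 is drawn double in the product, and the sulfur-oxygen bond, drawn single in the acid, is drawn double there. In each product S2 bears the varied group, O6 and C7, while C8 bears the former H6 and a methyl group, with the former H6 and S2 cis across C8-C7.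

A gap is called only where it is larger than 1.0 kcal/mol; every barrier below is computed at B3LYP-D3(BJ)/def2-SVP in the gas phase; each structure is optimised at B3LYP-D3(BJ)/def2-SVP, and the harmonic frequencies are computed on it at the same level; for either member a barrier is the height above the separated molecules; zero-point-corrected means that the zero-point energy of the harmonic vibrations is added to the electronic energy.

For the pentafluorophenyl member the barrier in electronic energy is 12.9 kcal/mol, for the 1,3-dioxolan-2-yl member it is 11.6 kcal/mol, a gap of 1.3 kcal/mol with the 1,3-dioxolan-2-yl member as the lower.

In the zero-point-corrected energy one finds a barrier of 11.2 kcal/mol for the pentafluorophenyl member and of 10.1 kcal/mol for the 1,3-dioxolan-2-yl member; the gap is 1.1 kcal/mol, and the lower barrier is the 1,3-dioxolan-2-yl member's.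

The pentafluorophenyl member's barrier moves by -1.7 kcal/mol from electronic energy to the zero-point-corrected energy, the 1,3-dioxolan-2-yl member's by -1.5 kcal/mol; the gap, the 1,3-dioxolan-2-yl member's barrier less the pentafluorophenyl member's, goes from -1.3 kcal/mol to -1.1 kcal/mol: a move of 0.2 kcal/mol.

With 208 pairs of 166 reactions of this class counted, the median size of a barrier's move is 1.3 kcal/mol, that of a gap's move 0.2 kcal/mol; 0.4 kcal/mol or less is the move of eight gaps in ten; where the gap is called in electronic energy, in 96 pairs, the order holds in the zero-point-corrected energy in 91, turns in none and is too close to call in 5; this pair is one of those counted.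

When a further pair of the class is taken up, the gap in electronic energy carries over to the zero-point-corrected energy as it is, within 0.4 kcal/mol in eight cases of ten; a single barrier is another matter: its median move, 1.3 kcal/mol, is at least twice the gap's, 0.2 kcal/mol; how true the harmonic treatment is lies outside these numbers.

Worked on this pair: a move of 0.2 kcal/mol, within the allowance of 0.4 kcal/mol; and the order stands: the lower barrier is the 1,3-dioxolan-2-yl member's in electronic energy and in the zero-point-corrected energy.

How often such an estimate holds was counted on some computed cases of the class; for further cases it may hold less often.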